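`c1ccc([C:8]#[N+:1][CH2-:7])cc1.FC[C:3]#[CH:4]>>FC[C:3]1=[CH:4][C:8](c2ccccc2)=[N:1][CH2:7]1`

`[CH:8]#[N+:1][CH2-:7].FC[C:3]#[CH:4]>>FC[C:3]1=[CH:4][CH:8]=[N:1][CH2:7]1`

As drawn, from left to right, either reaction is a 1,3-dipolar cycloaddition of a nitrile ylide to an alkyne.

The phenyl member and the hydrogen member share one alkyne partner, a terminal alkyne in which C3 carries a fluoromethyl group and C4 carries a hydrogen atom. They also share the core of the nitrile ylide: a methylene end, C7, with a formal negative charge, joined to the positively charged N1, which is triple-bonded to C8. In both reactions two new bonds form, C8-C4 and C7-C3, and as drawn no bond breaks. C4-C3 drops to a double bond. The carbon-nitrogen triple bond of the ylide appears in the product as a carbon-nitrogen double bond, and the formal charges are gone. The two members differ in one group, the one on C8: a phenyl ring in the phenyl member, a hydrogen atom in the hydrogen member. This group therefore sits directly on a reacting atom, one that gains a bond. Each product is a neutral ring of five atoms, one of them nitrogen. The ring runs through C3, C4, C8, N1 and C7, with the fluoromethyl group on C3 and the varied group on C8.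

At 1.0 kcal/mol or less a gap counts as too close to call; the kind of energy and the level stay the same throughout: electronic energy, at B3LYP-D3(BJ)/def2-SVP; both members' barriers are counted from the separated molecules; no structure is optimised anew in the solvent model: the geometries are the gas-phase ones.

In the gas phase one finds a barrier of 2.6 kcal/mol for the phenyl member and of 4.1 kcal/mol for the hydrogen member; the phenyl member's is the lower by 1.5 kcal/mol.

In a conductor-like polarizable continuum model of acetonitrile the calculation gives 3.3 kcal/mol for the phenyl member and 5.3 kcal/mol for the hydrogen member: the phenyl member has the lower one, by 2.0 kcal/mol.

From the gas phase to the conductor-like model of acetonitrile the phenyl member's barrier moves by +0.7 kcal/mol and the hydrogen member's by +1.2 kcal/mol; the gap, the hydrogen member's barrier less the phenyl member's, goes from +1.5 kcal/mol to +2.0 kcal/mol: a move of 0.5 kcal/mol.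

Across 136 counted pairs of 153 reactions in this class, a barrier's move has a median size of 1.8 kcal/mol, a gap's move one of 0.5 kcal/mol, and eight of ten gaps move by no more than 0.9 kcal/mol; 99 of the pairs have a gap that is called in the gas phase: in the conductor-like model of acetonitrile the order is kept in 89 of these, turned round in none and too close to call in 10; the count holds this pair too.

If a further pair of this class is in question, carry the gap over from the gas phase to the conductor-like model of acetonitrile unchanged and allow 0.9 kcal/mol, which covers eight cases of ten; against a gap's 0.5 kcal/mol, a barrier's own median move is 1.8 kcal/mol: twice as much or more; what is counted is how the change of medium carries through a pair, not the error of the continuum model.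

Worked on this pair: a move of 0.5 kcal/mol, within the 0.9 kcal/mol that eight of ten keep; the phenyl member has the lower barrier in the gas phase and in the conductor-like model of acetonitrile alike: the order holds.

How often such an estimate holds was counted on some computed cases of the class; for further cases it may hold less often.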